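`C[C@H](CC#N)[c:6]1[n:3][s:1][c:4](=O)[o:5]1`

Notes on this step, for later me. Read the ring first. It is a five-membered ring of C6, N3, S1, C4 and O5, closed by a bond from O5 back to C6. C4 sits between S1 and O5 and carries the exocyclic carbonyl oxygen. C6 sits between N3 and O5 and carries the whole side chain. That chain starts at a stereocentre bearing a methyl group, a hydrogen and a methylene that ends in a cyano group. The chain is the same on both sides of the arrow.

The step as drawn: `C[C@H](CC#N)[c:6]1[n:3][s:1][c:4](=O)[o:5]1>>C[C@H](CC#N)[C:6]#[N+:3][S-:1].O=[C:4]=[O:5]`.

As drawn, from left to right, this step is a loss of carbon dioxide from a 1,3,4-oxathiazol-2-one to a nitrile sulfide.

Reading across the arrow, two ring bonds break, C6-O5 and S1-C4. N3 stays attached to S1 and to C6, and C6-N3 is drawn as a triple bond on the right. C4 ends up with both oxygens, and C4-O5 is drawn as a double bond in the carbon dioxide. The right side also carries a formal plus on N3 and a formal minus on S1. One note on terms: the bond orders are of Wiberg's kind, in the IAO basis.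

Now what one might guess from the structures alone, before any number. The forecaster expected both breaking bonds to lengthen in one smooth stage through a single saddle point. It expected them to lengthen to different extents. The forecaster reasoned that S1-C4 was the softest bond in the ring, long and polarizable and attached to a carbon flanked by two oxygens. It reasoned that C4 would gain the most by shedding sulfur. C6-O5 was expected to be a shorter bond that would resist until the sulfur end had largely let go. The forecaster concluded that S1-C4 would run ahead along the path, with C6-O5 catching up near the saddle point and beyond it. The forecaster thought that the high-energy dipole and the very stable carbon dioxide would make the step modestly uphill. It concluded that the transition state would be central. The forecaster thought the saturated side chain would barely shift the barrier, and it guessed a value for the height.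

Then the calculation, walked from the reactant end to the product end. What follows is electronic energy at B3LYP-D3(BJ)/def2-SVP in the gas phase wherever nothing else is named, with each barrier counted from the minimum at the reactant end of the path. Two things to keep an eye on from here: how far each breaking bond has stretched, and what its bond order has come to. The first stop is a stretch into the climb, with C6-O5 and S1-C4 as the bonds to look at. 26% into the stretch of the path in which the bonds change, the electronic energy at B3LYP-D3(BJ)/def2-SVP in the gas phase stands at 24.9 kcal/mol above the minimum at the reactant end of the path; C6-O5 is 1.78 Å long (bond order 0.60), S1-C4 is 2.01 Å long (0.77).

Where does the transition state lie? The transition state lies at 49% of the stretch of the path in which the bonds change. Now the same two bonds at that spot. 49% into the stretch of the path in which the bonds change, the electronic energy at B3LYP-D3(BJ)/def2-SVP in the gas phase stands at 33.3 kcal/mol above the minimum at the reactant end of the path; C6-O5 is 2.06 Å long (bond order 0.25), S1-C4 is 2.19 Å long (0.53). The climb to this point takes a barrier in electronic energy above the minimum at the reactant end of the path at B3LYP-D3(BJ)/def2-SVP in the gas phase that comes to 33.3 kcal/mol. Beside it stands a barrier in electronic energy above the minimum at the reactant end of the path at ωB97M-V/def2-TZVP//B3LYP-D3(BJ)/def2-SVP in the gas phase that comes to 40.0 kcal/mol. On the height, the blind forecast of 33.0 kcal/mol for the barrier in electronic energy above the minimum at the reactant end of the path at B3LYP-D3(BJ)/def2-SVP in the gas phase lies 0.3 kcal/mol under the calculated value and counts as a hit. As for where the saddle point sits, the blind forecast that the transition state would be central does not hold: judged by how far the bond changes have come, the transition state is late.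

Do the two bonds change together or one after the other? C6-O5 is half changed at 31% of the stretch of the path in which the bonds change, and S1-C4 is half changed at 49% of that stretch. C6-O5 is further along than S1-C4 at the transition state. The blind forecast that S1-C4 would change before C6-O5 along the path does not hold: along the path C6-O5 changes before S1-C4. The profile as a whole: the forecast that the path would run in one stage holds: the path has a single stage.

Past the saddle point, the thing to look at is what remains of the two breaking bonds. 96% into the stretch of the path in which the bonds change, the electronic energy at B3LYP-D3(BJ)/def2-SVP in the gas phase stands at 19.1 kcal/mol above the minimum at the reactant end of the path; C6-O5 is 2.55 Å long (bond order 0.01), S1-C4 is 2.66 Å long (0.12). The point at 96% of that stretch is not the path's end: its energy stands 9.0 kcal/mol above the minimum at the product end of the path. The step has a 10.1 kcal/mol reaction energy in electronic energy between the minima at the two ends of the path at B3LYP-D3(BJ)/def2-SVP in the gas phase.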